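`[CH2:9]=[N+:8]=[N-:6].C[C:4]([N+](=O)[O-])=[CH2:1]>>C[C@@:4]1([N+](=O)[O-])[N:6]=[N:8][CH2:9][CH2:1]1`

`[CH2:9]=[N+:8]=[N-:6].C[C:4](C1CC1)=[CH2:1]>>C[C@:4]1(C2CC2)[N:6]=[N:8][CH2:9][CH2:1]1`

Taken from left to right as drawn, the one reaction is a 1,3-dipolar cycloaddition of a diazo compound to an alkene and so is the other.

One group differs between the two reactions: a nitro group in the nitro member, a cyclopropyl group in the cyclopropyl member. The left-hand side of each holds two molecules: the diazo compound, with the chain C9, N8, N6, and an alkene whose double bond joins the methylene carbon C1 to C4. The right-hand side of each holds one molecule, a five-membered ring of C4, N6, N8, C9 and C1. Two bonds stand there that the left-hand side lacks: C9-C1 and N6-C4. C9-N8 drops to a single bond, and C1-C4 drops to a single bond. The formal charges on N8 and N6 are gone. The changed group stands directly on C4, an atom whose bonds change: on the left-hand side on an alkene carbon, on the right-hand side on a ring carbon bonded to N6 and C1.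

Two reaction energies within 1.0 kcal/mol of each other are too close to call; otherwise the more negative one is named as the lower; the same structures, optimised at B3LYP-D3(BJ)/def2-SVP, are used for both kinds of energy, and the harmonic frequencies come from that level; the level B3LYP-D3(BJ)/def2-SVP and the gas phase are common to the four reaction energies; for both members the reaction energy is taken between the separate, relaxed molecules of the two sides, right-hand side less left-hand side; the conditions behind a free energy are an ideal gas at 1 atm for each molecule, and 298.15 K; two molecules end as one in both reactions: translation and rotation are given up for vibration, a loss of entropy that the free energy counts and the electronic energy does not.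

In electronic energy the nitro member shows a reaction energy of -33.6 kcal/mol, the cyclopropyl member one of -35.1 kcal/mol: a difference of 1.5 kcal/mol, and the cyclopropyl member lies lower.

The nitro member's reaction energy in free energy amounts to -15.8 kcal/mol, the cyclopropyl member's to -16.9 kcal/mol: the cyclopropyl member is lower in reaction energy by 1.1 kcal/mol.

The difference, the cyclopropyl member's reaction energy less the nitro member's, is itself a reaction energy: that of a formal exchange, the cyclopropyl member's reaction run forwards and the nitro member's run backwards.

From electronic energy to free energy, +17.8 kcal/mol is the shift of the nitro member's reaction energy and +18.2 kcal/mol that of the cyclopropyl member's; the difference was -1.5 kcal/mol and becomes -1.1 kcal/mol: a change of 0.4 kcal/mol.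

Within the class (132 counted pairs from 150 reactions), by size, reaction energies shift by 17.9 kcal/mol in the median and differences change by 0.4 kcal/mol; eight in ten differences change by no more than 0.8 kcal/mol; 92 pairs can be ranked in electronic energy, and in free energy the ranking is unchanged in 81, reversed in none and lost, as too close, in 11; this pair is part of that count.

Looking ahead to the next pair of this class, take the difference in free energy to be its value in electronic energy: within 0.8 kcal/mol of that value eight times out of ten; in 81 of the 92 ranked pairs the lower member stays the same; single reaction energies are shifted at least twice as much, 17.9 kcal/mol against 0.4 kcal/mol in the median; the counts compare one setting with the other and give no verdict on the harmonic treatment.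

Carried over unchanged, this pair's difference would be off by 0.4 kcal/mol, within the 0.8 kcal/mol allowed; and the cyclopropyl member keeps the lower reaction energy from electronic energy to free energy.

How often such an estimate holds was counted on some computed cases of the class; for further cases it may hold less often.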